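Which bonds have to be made and broken in `C(=N\[C@@H](C)c1ccc(F)cc1)(/Nc1c[c:6]c(N(C[CH:1]=[CH2:3])C(=O)c2c(F)cccc2)c(C(F)(F)F)c1)S>>c1(C(F)(F)F)c2N(C(=O)c3c(F)cccc3)C[CH:1][CH2:3][c:6]2cc(c1)N/C(=N/[C@@H](C)c1ccc(cc1)F)S`? C3-C6 forms: the radical carbon C6 of the aryl ring bonds to C3, the terminal carbon of the allyl group. C3-C1 turns into a single bond, and C1 carries the unpaired electron in the product. No drawn bond breaks.

As drawn, the step is a six-membered ring closure by an aryl radical onto an allyl group.

What sits next to the reacting atoms? C6 is bonded to the ring carbon that bears the nitrogen, and the trifluoromethyl group stands on the next ring carbon beyond it. The nitrogen carries the allyl group, whose methylene carbon links it to C1, and a carbonyl group with a fluorinated phenyl ring. C3 carries two hydrogens and no other group. The sulfur-bearing side chain stands two ring bonds from C6.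

How close are C3 and C6 at the transition state, and what has become of the double bond there? The optimised saddle point has C3-C6 measuring 2.34 Å in the transition structure and a C3-C1 distance of 1.34 Å in the transition state.

What do the outer structures give for comparison? Beside those values stand a C3-C1 distance of 1.32 Å at the path's reactant end and a C3-C1 distance of 1.49 Å at the path's product end. The bond that closes the ring comes out with C3-C6 measuring 1.51 Å at the end of the path.

How high is the barrier to this closure? For the energies, the measure is gas-phase electronic energy, from the path's first minimum. The neural network potential OrbMol v2 supplied both energies and geometries. The computation returns a barrier of 3.8 kcal/mol. The barrier is that of one starting conformer.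

And where does the step come to rest? It carries a -39.9 kcal/mol reaction energy, between the two end minima. The potential was fitted to ωB97M-V in def2-TZVPD.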